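The bonds to make and break can be read straight off the drawing: `C[N-:8][N+:1]#[C:4]c1ccc(F)cc1.Cl[C:5]#[CH:6]>>C[n:8]1[n:1][c:4](-c2ccc(F)cc2)[c:5](Cl)[cH:6]1`. Two bonds form, C4-C5 and N8-C6, and neither of them exists on the left-hand side. No bond breaks outright, but two multiple bonds give up order: C4-N1 is a triple bond on the left and a ring bond of the product on the right, and C5-C6 likewise goes from a triple bond to a ring bond. N8 and N1 stay bonded to each other throughout.

Look at the first molecule, `C[N-:8][N+:1]#[C:4]c1ccc(F)cc1`. It is a nitrile imine: a chain of three atoms, N8, N1 and C4, with a formal minus charge on N8 and a formal plus charge on N1. A methyl group is attached to N8, and C4 carries a para-fluorophenyl group. The other molecule, `[CH:6]#[C:5]Cl`, is chloroacetylene, a two-carbon alkyne with chlorine on C5 and hydrogen on C6.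

What does the new ring look like? Each end of the three-atom chain takes one carbon of the alkyne: C4 bonds to C5, and N8 bonds to C6. That closes a five-membered ring, `Cn1cc(Cl)c(-c2ccc(F)cc2)n1`, a pyrazole with three ring atoms from the nitrile imine and two from the alkyne.

Which way round the alkyne goes is written in the labels. The chlorine-bearing carbon C5 ends up next to C4, so the chlorine and the aryl group stand on neighbouring ring carbons. The hydrogen-bearing carbon C6 ends up next to N8, so the ring hydrogen stands beside the methylated nitrogen. N1 carries no substituent on either side of the arrow. The two formal charges of the left-hand side are gone in the drawn product, and every atom on the left appears again on the right.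

How high is the pass on the way to this ring? Energies are electronic, at B3LYP-D3(BJ)/def2-SVP; the barrier is counted from the complex of the two partners; each number in a solvent rests on single points at the gas-phase geometries and is set against the gas phase; 0.5 kcal/mol or less counts as about the same. For closing the ring, the calculation gives a barrier of 10.5 kcal/mol in the gas phase. For acetonitrile, the conductor-like model lowers the barrier by 0.4 kcal/mol; SMD lowers it by 0.9 kcal/mol: the first counts as about the same as in the gas phase. For toluene, the conductor-like model lowers the barrier by 0.2 kcal/mol; SMD lowers it by 0.4 kcal/mol: both count as about the same as in the gas phase. In the conductor-like model the barrier comes out about the same in acetonitrile and in toluene: 0.2 kcal/mol apart. The charges are IAO charges. The labelled atoms are N8, N1 and C4 of the nitrile imine and C5 and C6 of the alkyne; at them, C4-C5 and N8-C6 form, while C4-N1 and C5-C6 give up bond order. The labelled atoms bear 0.18 e less charge, whatever its sign, at the transition state than at the reactant end of the path. Of every 100 steps computed alike whose labelled atoms bear over 0.10 e less charge, signs aside, at the transition state, acetonitrile in the conductor-like model lowers the barrier in 31, leaves it about the same in 37 and raises it in 32: this step is one of the 37 with about the same barrier; in SMD acetonitrile lowers this step's barrier.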